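In `C[S@+:9]([CH2:6][CH:8]=[CH2:7])[CH-:1]Cc1ccccc1` the positively charged sulfur S9 carries three groups: a methyl group, an allyl chain attached through C6, and the negatively charged carbon C1. C1 holds one hydrogen and a benzyl group. Along the allyl chain, C6 is bonded to C8, and C8 is double-bonded to the terminal methylene C7. The product as drawn is `C[S:9][C@@H:1](Cc1ccccc1)[CH2:7][CH:8]=[CH2:6]`: the sulfur keeps its methyl group and C1, C7 is now bonded to C1, and C6 has become the terminal methylene.

Which bonds have to change between these two structures? C7-C1 forms and C6-S9 breaks. C8-C6 gains double-bond character, and C7-C8 drops to a single bond.

As drawn, from left to right, this step is a [2,3]-sigmatropic rearrangement of an allylic sulfonium or ammonium ylide.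

Where do the structures of the path come from? The saddle point and the minima on both sides were optimised at B3LYP-D3(BJ)/def2-SVP in the gas phase. At the saddle point the reacting atoms S9, C6, C8, C7 and C1 form a ring of five atoms. Every other level named below is a single point on those same optimised structures. Two questions are open: how high is the barrier at the level of the optimisation, and what number does each other level give?

Unless something else is named, an energy here is an electronic energy at B3LYP-D3(BJ)/def2-SVP in the gas phase and a barrier is counted from the reactant at its lowest located minimum. For the climb from the reactant to the saddle point, the calculation arrives at a 3.7 kcal/mol barrier in electronic energy above the reactant at its lowest located minimum at B3LYP-D3(BJ)/def2-SVP in the gas phase. The whole step comes with a reaction energy that comes to -55.6 kcal/mol in electronic energy between the reactant and the product, each at its lowest located minimum at B3LYP-D3(BJ)/def2-SVP in the gas phase.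

What does B3LYP-D3(BJ)/6-31G(d) give on those structures? The climb to the saddle point comes out as a 4.8 kcal/mol barrier in electronic energy above the reactant at its lowest located minimum at B3LYP-D3(BJ)/6-31G(d)//B3LYP-D3(BJ)/def2-SVP in the gas phase. For the whole step there stands a reaction energy that comes to -57.1 kcal/mol in electronic energy between the reactant and the product, each at its lowest located minimum at B3LYP-D3(BJ)/6-31G(d)//B3LYP-D3(BJ)/def2-SVP in the gas phase.

The next level to ask about is B3LYP/6-31G(d). Here the step has a 5.3 kcal/mol barrier in electronic energy above the reactant at its lowest located minimum at B3LYP/6-31G(d)//B3LYP-D3(BJ)/def2-SVP in the gas phase. Its two ends are separated by a reaction energy that comes to -59.1 kcal/mol in electronic energy between the reactant and the product, each at its lowest located minimum at B3LYP/6-31G(d)//B3LYP-D3(BJ)/def2-SVP in the gas phase. With B3LYP-D3(BJ)/def2-SVP as the reference, B3LYP/6-31G(d)//B3LYP-D3(BJ)/def2-SVP gives a barrier, counted from the reactant at its lowest located minimum, that is 1.6 kcal/mol higher, in electronic energy in the gas phase.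

And with ωB97X-D/def2-SVP, what stands for the same saddle point? The calculation has a 6.8 kcal/mol barrier in electronic energy above the reactant at its lowest located minimum at ωB97X-D/def2-SVP//B3LYP-D3(BJ)/def2-SVP in the gas phase. The whole step carries a reaction energy that comes to -60.4 kcal/mol in electronic energy between the reactant and the product, each at its lowest located minimum at ωB97X-D/def2-SVP//B3LYP-D3(BJ)/def2-SVP in the gas phase. With B3LYP-D3(BJ)/def2-SVP as the reference, ωB97X-D/def2-SVP//B3LYP-D3(BJ)/def2-SVP gives a barrier, counted from the reactant at its lowest located minimum, that is 3.1 kcal/mol higher, in electronic energy in the gas phase.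

One level remains, ωB97X-D/6-311+G(d,p). For the climb it yields a 7.6 kcal/mol barrier in electronic energy above the reactant at its lowest located minimum at ωB97X-D/6-311+G(d,p)//B3LYP-D3(BJ)/def2-SVP in the gas phase. Between the two ends of the step lies a reaction energy that comes to -59.1 kcal/mol in electronic energy between the reactant and the product, each at its lowest located minimum at ωB97X-D/6-311+G(d,p)//B3LYP-D3(BJ)/def2-SVP in the gas phase. With B3LYP-D3(BJ)/def2-SVP as the reference, ωB97X-D/6-311+G(d,p)//B3LYP-D3(BJ)/def2-SVP gives a barrier, counted from the reactant at its lowest located minimum, that is 3.9 kcal/mol higher, in electronic energy in the gas phase.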